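Start with the drawings. The phenyl nitrone `C=[N+]([O-])c1ccccc1` and the (methoxycarbonyl)methyl nitrone `C=[N+]([O-])CC(=O)OC` both add to the same alkene, `C=CC(F)(F)F`, and the phenyl case is drawn as `c1ccc([N+:1](=[CH2:3])[O-:7])cc1.FC(F)(F)[CH:8]=[CH2:9]>>FC(F)(F)[C@@H:8]1[CH2:3][N:1](c2ccccc2)[O:7][CH2:9]1`. In each nitrone, N1 has a double bond to C3 and a single bond to O7, with a formal positive charge on N1 and a formal negative charge on O7. On the alkene, C8 bears the trifluoromethyl group and C9 is the methylene end. Two bonds form, C3-C8 and O7-C9, and the double bonds C3-N1 and C8-C9 drop to single bonds. The drawn product `FC(F)(F)[C@H:8]1[CH2:9][O:7][N:1](c2ccccc2)[CH2:3]1` is a ring of five atoms holding N1, C3, C8, C9 and O7.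

The one change is the group on N1. N1 gets no new bond itself, but it stands next to both C3 and O7, the atoms that do. The phenyl ring is attached directly to N1, while the ester group sits one saturated carbon away from it.

From the structures one would expect the phenyl ring to conjugate with the nitrone and to spread its charge into the ring. The forecaster reasoned that this would stabilize the reactant, and that part of the conjugation would be lost on the way to the transition state. The ester group should be cut off from N1 by the saturated carbon; the forecaster judged that it would withdraw electrons only mildly by induction. The forecaster expected an ordinary alkyl nitrone with a reactive filled orbital on C3 and O7. The forecaster concluded that the (methoxycarbonyl)methyl member would have the lower barrier, and that the gap between the two would be clear.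

What follows is electronic energy at ωB97M-V/def2-TZVP on geometries from B3LYP-D3(BJ)/def2-SVP in the gas phase, with each barrier counted from the separated molecules, wherever nothing else is named. The blind forecast that the (methoxycarbonyl)methyl member would have the lower barrier does not hold: the barrier in electronic energy above the separated molecules at ωB97M-V/def2-TZVP//B3LYP-D3(BJ)/def2-SVP in the gas phase for the phenyl member, 5.8 kcal/mol, is lower than that for the (methoxycarbonyl)methyl member, 7.6 kcal/mol. On the size of the gap, the blind forecast of 2.0 kcal/mol for the gap by which the (methoxycarbonyl)methyl member would lie below the other, both barriers taken in electronic energy above the separated molecules at ωB97M-V/def2-TZVP//B3LYP-D3(BJ)/def2-SVP in the gas phase, came out 3.8 kcal/mol too large. Set side by side, the barrier in electronic energy above the separated molecules at ωB97M-V/def2-TZVP//B3LYP-D3(BJ)/def2-SVP in the gas phase of the (methoxycarbonyl)methyl member lies 1.8 kcal/mol above that of the phenyl member.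

Turn now to the transition states. The group on N1 stands next to O7, and O7-C9 is a new bond. At the oxygen end, O7-C9 at the transition state of the (methoxycarbonyl)methyl member, 2.06 Å, is shorter than that bond at the transition state of the phenyl member, 2.10 Å. The phenyl member shows C3-C8 at 2.23 Å and O7-C9 at 2.10 Å at the transition state of the phenyl member, beside C3-C8 at 2.23 Å and O7-C9 at 2.06 Å at the transition state of the (methoxycarbonyl)methyl member.

How far has each bond come? By bond order is meant the Wiberg bond order in the IAO basis, at B3LYP-D3(BJ)/def2-SVP. At the transition state of the phenyl member, O7-C9 and C3-C8 are about equally far along, and O7-C9 and C3-C8 are about equally far along at the transition state of the (methoxycarbonyl)methyl member. The two members are about the same in the C3-C8 distance, the mean share of their change in bond order that the two forming bonds have made and the synchronicity, all at the transition state. On the position along the path, the transition state is early in both members.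

The ring from the (methoxycarbonyl)methyl member is `COC(=O)CN1C[C@H](C(F)(F)F)CO1`. For the whole step, the reaction energy in electronic energy between the separate, relaxed molecules of the two sides at ωB97M-V/def2-TZVP//B3LYP-D3(BJ)/def2-SVP in the gas phase for the (methoxycarbonyl)methyl member, -38.9 kcal/mol, is higher than that for the phenyl member, -40.7 kcal/mol. Then the barriers once again, at the level that supplied the geometries: the barrier in electronic energy above the separated molecules at B3LYP-D3(BJ)/def2-SVP in the gas phase for the (methoxycarbonyl)methyl member, 1.0 kcal/mol, is higher than that for the phenyl member, -0.4 kcal/mol.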